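`FC(F)(F)c1ccc([N:1]=[N+:4]=[N-:9])cc1.C/[CH:6]=[CH:3]/C>>C[C@H:6]1[N:1](c2ccc(C(F)(F)F)cc2)[N:4]=[N:9][C@@H:3]1C`

`C[Si](C)(C)[N:1]=[N+:4]=[N-:9].C/[CH:6]=[CH:3]/C>>C[Si](C)(C)[N:1]1[N:4]=[N:9][C@H:3](C)[C@H:6]1C`

Taken from left to right as drawn, the one reaction is a 1,3-dipolar cycloaddition of an azide to an alkene and so is the other.

The 4-(trifluoromethyl)phenyl member and the trimethylsilyl member share the same alkene on the left-hand side, with C6 and C3 joined by a double bond and one methyl group on each of these carbons, and each has beside it an azide with the nitrogen chain N1, N4, N9. Each left-hand side holds two molecules, and each right-hand side holds one, which contains a five-membered ring of N1, N4, N9, C3 and C6. In both members the right-hand side has two bonds that the left-hand side does not have: N1-C6 and N9-C3. C6-C3 drops to a single bond, and N1-N4 drops to a single bond. No pair of atoms bonded on the left-hand side is parted on the right-hand side. The positive formal charge on N4 and the negative formal charge on N9 are gone on the right-hand side. The one group that is changed sits on N1, an atom whose bonds change, on both sides: at the end of the azide chain on the left and on a ring nitrogen on the right. In the 4-(trifluoromethyl)phenyl member, N1 carries a benzene ring through one ring carbon, and the trifluoromethyl group stands on the ring carbon para to it. In the trimethylsilyl member, N1 carries a silicon atom bearing three methyl groups.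

Structures are not part of the comparison: reactants and products are those of B3LYP-D3(BJ)/def2-SVP, and so are the harmonic frequencies; the level B3LYP-D3(BJ)/def2-SVP and the gas phase are common to the four reaction energies; either member's reaction energy is a difference between the separate, relaxed molecules of the two sides: right-hand side less left-hand side; reaction energies are ranked with their signs, the more negative being the lower, and not ranked at 1.0 kcal/mol or less apart; free energy is meant at 298.15 K, with each molecule as an ideal gas at 1 atm; both reactions join two molecules into one; the entropy lost with the free motion of two molecules enters only the free energy, with a plus sign. For the reaction energy in electronic energy the calculation returns -29.8 kcal/mol for the 4-(trifluoromethyl)phenyl member and -22.1 kcal/mol for the trimethylsilyl member; the 4-(trifluoromethyl)phenyl member's reaction energy is the lower of the two, by 7.7 kcal/mol. The 4-(trifluoromethyl)phenyl member has a reaction energy of -12.1 kcal/mol in free energy, the trimethylsilyl member one of -4.5 kcal/mol, so that the 4-(trifluoromethyl)phenyl member lies 7.6 kcal/mol lower. The trimethylsilyl member's reaction energy less the 4-(trifluoromethyl)phenyl member's equals the energy of an exchange on paper, in which the trimethylsilyl member's reaction runs forwards and the 4-(trifluoromethyl)phenyl member's backwards. On going from electronic energy to free energy the reaction energy of the 4-(trifluoromethyl)phenyl member shifts by +17.7 kcal/mol, the one of the trimethylsilyl member by +17.6 kcal/mol; the difference reads +7.7 kcal/mol in electronic energy and +7.6 kcal/mol in free energy and so changes by 0.1 kcal/mol. In this class, where 490 pairs of 505 reactions are counted, 0.4 kcal/mol is the median size of a difference's change, 17.6 kcal/mol that of a reaction energy's shift; in eight pairs out of ten the change is 0.7 kcal/mol or less; a lower member can be named in electronic energy in 350 pairs: in free energy the same member is lower in 320, the other in 1, and the call is too close in 29; this pair is part of that count. Looking ahead to the next pair of this class, the difference in electronic energy is kept as the estimate in free energy, with 0.7 kcal/mol either way covering eight cases out of ten; of the 350 ranked pairs the ranking survives in 320; the 0.4 kcal/mol of a difference compares with 17.6 kcal/mol for a reaction energy on its own: at least double; the counts compare one setting with the other and give no verdict on the harmonic treatment. This pair's own difference changes by 0.1 kcal/mol between the two settings, within the rule's 0.7 kcal/mol; the ranking is the same both times: the 4-(trifluoromethyl)phenyl member lies lower in electronic energy and in free energy.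

How often such an estimate holds was counted on some computed cases of the class; for further cases it may hold less often.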